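The groups on the reacting atoms can be read off the drawing `CC(C)(C)[N:3]=[N+:7]=[N-:5].CN(C)[CH:9]=[CH2:2]>>CN(C)[C@H:9]1[N:3](C(C)(C)C)[N:7]=[N:5][CH2:2]1`. N3, at one end of the azide chain N3-N7-N5, carries a tert-butyl group, and N5 at the other end carries no substituent. C9 of the alkene carries a dimethylamino group and one hydrogen, and its neighbour C2 is a methylene end. In the product, C9 is bonded to N3 and C2 to N5, so a ring of five atoms closes. The nitrogen with the tert-butyl group and the carbon with the dimethylamino group are neighbours in that ring. N3-C9 and N5-C2 are the two new bonds, and N3-N7 and C9-C2 each drop to a single bond. As drawn, from left to right, this step is a 1,3-dipolar cycloaddition of an azide to an alkene.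

The saddle point of this step, where the reacting atoms form a ring of five atoms, and the minima on both sides were optimised at B3LYP-D3(BJ)/def2-SVP. Every other level named below is a single point on those geometries. How high is the barrier at the geometry's own level? How far does the number differ at each of the other levels? And what does the reaction energy come to at each of them? The setting, unless another is named: electronic energy, B3LYP-D3(BJ)/def2-SVP, the gas phase, with a barrier measured from the separated molecules.

The shifts come now, and the change that touches the basis set alone opens them. From B3LYP-D3(BJ)/def2-SVP to B3LYP-D3(BJ)/6-31G(d)//B3LYP-D3(BJ)/def2-SVP the barrier, counted from the separated molecules, falls by 2.4 kcal/mol; both barriers are in electronic energy in the gas phase. Two levels that share one basis set come next. From B3LYP-D3(BJ)/def2-SVP to M06-2X/6-311+G(d,p)//B3LYP-D3(BJ)/def2-SVP the barrier, counted from the separated molecules, rises by 5.3 kcal/mol; both barriers are in electronic energy in the gas phase. From B3LYP-D3(BJ)/def2-SVP to ωB97X-D/6-311+G(d,p)//B3LYP-D3(BJ)/def2-SVP the barrier, counted from the separated molecules, rises by 4.0 kcal/mol; both barriers are in electronic energy in the gas phase. One level remains. From B3LYP-D3(BJ)/def2-SVP to ωB97M-V/def2-TZVP//B3LYP-D3(BJ)/def2-SVP the barrier, counted from the separated molecules, rises by 6.1 kcal/mol; both barriers are in electronic energy in the gas phase.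

The barriers themselves stand in the same order of levels. For the geometry's own level, the calculation finds a barrier of 10.9 kcal/mol in electronic energy above the separated molecules at B3LYP-D3(BJ)/def2-SVP in the gas phase. The first single point carries a barrier of 8.5 kcal/mol in electronic energy above the separated molecules at B3LYP-D3(BJ)/6-31G(d)//B3LYP-D3(BJ)/def2-SVP in the gas phase. The second yields a barrier of 16.2 kcal/mol in electronic energy above the separated molecules at M06-2X/6-311+G(d,p)//B3LYP-D3(BJ)/def2-SVP in the gas phase. The third carries a barrier of 14.9 kcal/mol in electronic energy above the separated molecules at ωB97X-D/6-311+G(d,p)//B3LYP-D3(BJ)/def2-SVP in the gas phase. The fourth yields a barrier of 17.0 kcal/mol in electronic energy above the separated molecules at ωB97M-V/def2-TZVP//B3LYP-D3(BJ)/def2-SVP in the gas phase.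

Now the reaction energies, again level by level. The geometry's own level has a reaction energy that comes to -21.7 kcal/mol in electronic energy between the separate, relaxed molecules of the two sides at B3LYP-D3(BJ)/def2-SVP in the gas phase. The first single point carries a reaction energy that comes to -24.4 kcal/mol in electronic energy between the separate, relaxed molecules of the two sides at B3LYP-D3(BJ)/6-31G(d)//B3LYP-D3(BJ)/def2-SVP in the gas phase. The second yields a reaction energy that comes to -25.4 kcal/mol in electronic energy between the separate, relaxed molecules of the two sides at M06-2X/6-311+G(d,p)//B3LYP-D3(BJ)/def2-SVP in the gas phase. The third carries a reaction energy that comes to -26.1 kcal/mol in electronic energy between the separate, relaxed molecules of the two sides at ωB97X-D/6-311+G(d,p)//B3LYP-D3(BJ)/def2-SVP in the gas phase. The fourth yields a reaction energy that comes to -25.3 kcal/mol in electronic energy between the separate, relaxed molecules of the two sides at ωB97M-V/def2-TZVP//B3LYP-D3(BJ)/def2-SVP in the gas phase.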